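Notes to self, reading the groups off `COc1cccc([C:3]#[N+:7][CH-:5]/[C:6](C)=[N:2]/C)c1>>COc1cccc(-[c:3]2[n:2](C)[c:6](C)[cH:5][n:7]2)c1`: C3 bears a benzene ring with a methoxy group meta to the point of attachment, C6 bears a methyl group, N2 bears a methyl group, and C5 bears one hydrogen. The step drawn here, read from left to right, is a ring closure of a C-imidoyl nitrile ylide to an imidazole.

The reactant is an open chain running N2, C6, C5, N7, C3, with those groups hanging on it. N7 is joined to C3 by a triple bond and to C5 by a single bond, and it carries the formal positive charge. C5 carries the formal negative charge and stands between N7 and C6. C6 is joined to C5 by a single bond and to N2 by a double bond, so C6 is the imidoyl carbon and N2 the imidoyl nitrogen. The two ends of the chain are C3 and N2, and those are the atoms that have to meet.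

The one new bond is C3-N2, and nothing breaks as drawn. C5-C6 gains double-bond character. C3-N7 is a triple bond on the left and a ring bond on the right. C6-N2 is a double bond on the left and a ring bond on the right.

The product is a ring of five atoms with two nitrogens and no formal charges. N2 is now a ring nitrogen bearing its methyl group, and C3 is the ring carbon between N2 and N7, bearing the methoxyphenyl group. N7 is a ring nitrogen with no substituent.

Both barriers are electronic energies in the gas phase, counted from the reactant at its lowest located minimum, on geometries from B3LYP-D3(BJ)/def2-SVP. This step's barrier reads 1.3 kcal/mol at B3LYP-D3(BJ)/def2-SVP and 1.4 kcal/mol at B3LYP-D3(BJ)/def2-TZVP, a move by +0.1 kcal/mol. The class's own record, 42 steps computed alike: a median move of +0.4 kcal/mol, eight of ten from -0.1 kcal/mol to +0.7 kcal/mol: this step lies inside that span. Between B3LYP-D3(BJ)/def2-SVP and B3LYP-D3(BJ)/def2-TZVP the class's median move is small, +0.4 kcal/mol: on a next step of this class computed alike it is the allowance that counts: 0.5 kcal/mol around the barrier at B3LYP-D3(BJ)/def2-SVP with the median added, as in eight of ten or more of these steps. On this step itself 1.3 kcal/mol with the median added gives 1.7 kcal/mol, 0.3 kcal/mol from the 1.4 kcal/mol at B3LYP-D3(BJ)/def2-TZVP: within that allowance; taken as it is, the barrier at B3LYP-D3(BJ)/def2-SVP misses that at B3LYP-D3(BJ)/def2-TZVP by 0.1 kcal/mol; this step is itself among the 42 steps counted.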